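`C[CH2:5][O:9][CH2:8]C=O`

Let me start with the bookkeeping of bonds. C5-H5 breaks. C8-H8 breaks. H5-H8 forms. That is the whole list of bonds made and lost as drawn. The starting molecule is `C[CH2:5][O:9][CH2:8]C=O`, an ether with O9 in the middle. On one side of O9 sits C5, which carries a methyl group and H5. On the other side sits C8, which carries the aldehyde group and H8. The products are `C[CH:5]=[O+:9][CH:8]=C[O-]` and `[H][H]`. So the two hydrogens leave as one molecule, each taken from a carbon next to the ether oxygen. In the drawn product C5-O9 rises to a double bond, as does the bond from C8 to the former aldehyde carbon, while the aldehyde's carbon-oxygen bond drops to a single bond; O9 bears a formal positive charge, and the former aldehyde oxygen bears a formal negative charge.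

I count the ring of reacting atoms: H5, C5, O9, C8, H8, and back to H5. Five atoms.

Now my questions. Do the two carbon-hydrogen bonds give way one by one, or as a pair? How does the new bond between the hydrogens keep pace with them? Where on the path does the transition state lie? How high is the barrier?

I need conventions before any number. On energies, what follows is electronic energy at B3LYP-D3(BJ)/def2-SVP in the gas phase wherever nothing else is named, with each barrier counted from the minimum at the reactant end of the path. On bonds, by bond order is meant the Wiberg bond order in the IAO basis.

I begin the walk near the reactant end. I look at the distance between the two hydrogens and at the two bonds that hold them to carbon. The calculation gives this much: 7% into the stretch of the path in which the bonds change, the electronic energy at B3LYP-D3(BJ)/def2-SVP in the gas phase stands at 29.5 kcal/mol above the minimum at the reactant end of the path; H5-H8 is 1.45 Å long (bond order 0.07), C5-H5 is 1.27 Å long (0.85), C8-H8 is 1.29 Å long (0.82).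

Next, the sequence. I take the two breaking bonds as a pair. According to the calculation, along the path C8-H8 and C5-H5 change together. Then I set one of them against the new bond, and the calculation finds that along the path C5-H5 and H5-H8 change together. I also want the shape of the whole route, and here the path has a single stage.

Now the top. As to its place, the calculation finds that the transition state lies at 57% of the stretch of the path in which the bonds change. For its height the calculation gives a barrier of 67.5 kcal/mol in electronic energy above the minimum at the reactant end of the path at B3LYP-D3(BJ)/def2-SVP in the gas phase. On the same geometries the calculation also gives a barrier of 78.3 kcal/mol in electronic energy above the minimum at the reactant end of the path at ωB97M-V/def2-TZVP//B3LYP-D3(BJ)/def2-SVP in the gas phase.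

What remains is the product end. I look again at the same three distances, and at how the energy stands once the hydrogen molecule is leaving the two carbons. In the calculation, 95% into the stretch of the path in which the bonds change, the electronic energy at B3LYP-D3(BJ)/def2-SVP in the gas phase stands at 64.0 kcal/mol above the minimum at the reactant end of the path; H5-H8 is 0.77 Å long (bond order 0.91), C5-H5 is 2.19 Å long (0.07), C8-H8 is 2.17 Å long (0.07).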